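What happens at the reacting atoms of the step `COC(OC)[C:6](C)=[O+:4][BH3-:8]>>COC(OC)[C@@H:6](C)[O:4][BH2:8]`, and what barrier does the calculation give for it? H8-C6 has to be made and B8-H8 has to be broken. As drawn, from left to right, this step is a hydride shift from boron to carbon in the Lewis adduct of a borane and a carbonyl compound.

The reactant `[BH3-:8][O+:4]=[C:6](C)C(OC)OC` is one molecule, and its reacting atoms are H8, B8, O4 and C6. B8 bears three hydrogens, H8 among them, and its fourth bond runs to O4. B8 carries a formal negative charge. O4 is bonded to B8 and to C6, with a double bond to C6, and it carries a formal positive charge. Beyond O4, C6 bears a methyl group and a carbon that holds one hydrogen and two methoxy groups. That carbon, its two methoxy groups, the methyl group and the two other hydrogens on B8 keep all their bonds as drawn.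

The four atoms form a chain, with H8 at one end and C6 at the other, and the new bond H8-C6 joins the two ends. B8-H8 breaks, and C6-O4 drops to a single bond. B8-O4 is drawn as a single bond on both sides of the reaction.

The product `[BH2:8][O:4][C@H:6](C)C(OC)OC` carries neither formal charge. C6 is now a stereocentre, drawn with one configuration, and its four different groups are the former H8, the methyl group, O4 and the carbon with the two methoxy groups. O4 is a neutral oxygen between C6 and B8, and B8 keeps two hydrogens.

Gas phase, electronic energies, barriers from the reactant at its lowest located minimum; the geometries come from B3LYP-D3(BJ)/def2-SVP. The barrier of this step: 14.8 kcal/mol at B3LYP-D3(BJ)/def2-SVP; 14.4 kcal/mol at B3LYP-D3(BJ)/def2-TZVP; the move, -0.4 kcal/mol. Eight of ten of the 151 steps of its class computed alike show a move between -1.3 kcal/mol and -0.3 kcal/mol, with a median of -0.8 kcal/mol: this step lies inside that span. In eight of ten or more of these steps the class's median, added to the barrier at B3LYP-D3(BJ)/def2-SVP, gave the barrier at B3LYP-D3(BJ)/def2-TZVP to within 0.5 kcal/mol: on a next step of the class computed alike allow for that much. For this step the sum is 14.0 kcal/mol and the barrier at B3LYP-D3(BJ)/def2-TZVP 14.4 kcal/mol: 0.4 kcal/mol apart, within the allowance; without the median added the miss is 0.4 kcal/mol; this step is one of the 151 steps counted.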